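Which bonds change in the step below, and what shift and margin belong to it and to a further step of its class? The groups at the reacting atoms stand in the drawing itself: `CO[C:8]1=[CH:9][C@@H:2]2[C:5](=O)[O:10][C@H:4]1[C:7](C)=[C:11]2C>>CO[c:8]1[cH:9][cH:2][c:11](C)[c:7](C)[cH:4]1.O=[C:5]=[O:10]`. The step drawn here, read from left to right, is a retro-Diels-Alder loss of carbon dioxide from the bicyclic adduct of a 2-pyrone and an alkyne. A methoxy group sits on C8, next to the reacting atom C4, and methyl groups sit on C7, also next to C4, and on C11, next to the reacting atom C2. The reactant `CO[C:8]1=[CH:9][C@@H:2]2[C:5](=O)[O:10][C@H:4]1[C:7](C)=[C:11]2C` has a six-membered carbon ring spanned by a two-atom bridge. That bridge runs from C2 through the carbonyl carbon C5 and the oxygen O10 to C4, and C2 and C4 each carry one hydrogen. C9, a carbon with one hydrogen, joins C2 to C8. The ring's two double bonds are C9-C8 and C11-C7. The product side holds two molecules: `CO[c:8]1[cH:9][cH:2][c:11](C)[c:7](C)[cH:4]1`, a benzene ring with the methoxy group on C8 and methyl groups on C7 and C11, two adjacent ring atoms, and `O=[C:5]=[O:10]`, carbon dioxide, made of C5, its carbonyl oxygen and O10. Two bonds break: C2-C5 and C4-O10. No new bond joins atoms that were apart in the reactant. C5-O10 rises to a double bond. C2-C9, C2-C11, C8-C4 and C4-C7, drawn single in the reactant, gain double-bond character in the benzene ring, where C9-C8 and C11-C7, drawn double in the reactant, stand as ring bonds. The geometries come from B3LYP-D3(BJ)/def2-SVP and stay the same at both levels; a reaction energy is the difference between the separate, relaxed molecules of the two sides; all energies are electronic energies in the gas phase. At B3LYP/def2-SVP this step's reaction energy is -48.1 kcal/mol; at B3LYP-D3(BJ)/def2-SVP it is -42.7 kcal/mol; that is a shift of +5.4 kcal/mol. For this class (367 counted steps), the shift has its median at +5.7 kcal/mol; +5.4 kcal/mol to +6.4 kcal/mol holds eight of ten; this step, one of those counted, lies at the lower end of that span. Given a further step of the class, the class's rule gives that step's reaction energy at B3LYP-D3(BJ)/def2-SVP as the one at B3LYP/def2-SVP plus 5.7 kcal/mol, give or take 0.7 kcal/mol, that span's farthest reach from its median; such a margin covers the move from one level to the other and says nothing of the error left at the second. For this step the rule yields -48.1 kcal/mol plus 5.7 kcal/mol, that is -42.4 kcal/mol, where B3LYP-D3(BJ)/def2-SVP gives -42.7 kcal/mol, 0.3 kcal/mol away, inside the margin.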